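We have `FC(F)(F)[C:7]#[N+:5][O-:1]` and `C/[CH:8]=[CH:3]/c1ccncc1` on the board: which alkene carbon, C3 or C8, ends up bonded to O1?

Let us read the two molecules slowly. In the first, O1, N5 and C7 make a linear chain drawn with a triple bond between N5 and C7. N5 carries a formal positive charge, O1 a formal negative one, and C7 bears the trifluoromethyl group. In the second, C3 and C8 share the double bond. C3 bears the pyridine ring and C8 the methyl group. Each end of the chain can reach either alkene carbon, and that gives us two pairings.

Let us write out path 2: `FC(F)(F)[C:7]#[N+:5][O-:1].C/[CH:8]=[CH:3]/c1ccncc1>>C[C@@H:8]1[O:1][N:5]=[C:7](C(F)(F)F)[C@H:3]1c1ccncc1`. Here C7-C3 and O1-C8 form. Now path 1: `FC(F)(F)[C:7]#[N+:5][O-:1].C/[CH:8]=[CH:3]/c1ccncc1>>C[C@H:8]1[C:7](C(F)(F)F)=[N:5][O:1][C@@H:3]1c1ccncc1`. Here C7-C8 and O1-C3 form. The two products are five-membered rings holding the same five atoms in a different sequence. On the first product the pyridine ring sits on the carbon joined to C7, and on the second it sits on the carbon joined to O1. On both paths, C7-N5 ends as a double bond and C3-C8 drops to a single bond.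

That leaves us several open questions. How far have the new bonds come at each saddle point? How high is each barrier? Where does the charge sit? We fix our terms at the outset: by bond order is meant the Wiberg bond order in the IAO basis, by charge the IAO charge, at B3LYP-D3(BJ)/def2-SVP.

We take path 2 to its transition state, where the reacting atoms form a ring of five atoms. The optimised structure has 2.20 Å for C7-C3 and 2.40 Å for O1-C8 at the transition state of path 2. Path 1 also has a ring of five reacting atoms, and there the optimised structure has 2.18 Å for C7-C8 and 2.56 Å for O1-C3 at the transition state of path 1. Where do these two structures stand along their paths? The transition state is early in both paths.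

Now we can turn to the heights. Energies are given in electronic energy at ωB97M-V/def2-TZVP//B3LYP-D3(BJ)/def2-SVP in the gas phase and a barrier is counted from the separated molecules, unless something else is named. For our two saddle points, the barrier in electronic energy above the separated molecules at ωB97M-V/def2-TZVP//B3LYP-D3(BJ)/def2-SVP in the gas phase on path 2, 10.1 kcal/mol, and that on path 1, 11.0 kcal/mol, are about the same. How wide is the gap between them? The barrier in electronic energy above the separated molecules at ωB97M-V/def2-TZVP//B3LYP-D3(BJ)/def2-SVP in the gas phase of path 1 and that of path 2 lie 0.9 kcal/mol apart, which counts as about the same. For the pairing of O1 with C3 or C8, path 2 and path 1 lie too close to name a winner.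

What do the two transition states look like in their charges? We begin at the oxygen, where the charge on O1 at the transition state of path 2, -0.30 e, and that at the transition state of path 1, -0.28 e, are about the same. Then we read the three carbons. Path 2 shows C7 with a charge of -0.04 e at the transition state of path 2, C3 with a charge of -0.16 e and C8 with a charge of -0.06 e. Path 1 shows C7 with a charge of -0.06 e at the transition state of path 1, C8 with a charge of -0.11 e and C3 with a charge of -0.12 e.

We move along to the two rings at the far end of each path. The reaction energy in electronic energy between the separate, relaxed molecules of the two sides at ωB97M-V/def2-TZVP//B3LYP-D3(BJ)/def2-SVP in the gas phase on path 1, -54.3 kcal/mol, is higher than that on path 2, -55.5 kcal/mol. We close the board with a second pair of barriers: the barrier in electronic energy above the separated molecules at B3LYP-D3(BJ)/def2-SVP in the gas phase on path 2, 5.6 kcal/mol, and that on path 1, 5.2 kcal/mol, are about the same.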